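In the reactant `CC(C)(C)O[C:4]1=[CH:5][C@H:3](C)[N:7]=[N:1][CH2:2]1`, a six-membered ring runs through C4, C5, C3, N7, N1 and C2, and a bond from C2 back to C4 closes it. A tert-butoxy group sits on C4, bound through its oxygen, and C4 is joined by a double bond to C5, which bears one hydrogen. C3 carries a methyl group and one hydrogen and is drawn as a stereocentre. C2 is a methylene carbon, with two hydrogens and no other group. N1 and N7 bear no substituent; they are joined to each other by a double bond, with N7 bound to C3 and N1 bound to C2. The step, with these labels, is `CC(C)(C)O[C:4]1=[CH:5][C@H:3](C)[N:7]=[N:1][CH2:2]1>>CC(C)(C)O[C:4](/[CH:5]=[CH:3]\C)=[CH2:2].[N:1]#[N:7]`. The step drawn here, read from left to right, is a retro-Diels-Alder loss of dinitrogen from a 3,6-dihydropyridazine to a diene.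

The labels show which bonds are lost. C3-N7 breaks and C2-N1 breaks, and each of these two joins a ring carbon to a ring nitrogen. No bond forms here between atoms that were apart in the reactant. All else is a change of order among bonds that remain. C3-C5 rises to a double bond, C4-C2 rises to a double bond, and C5-C4 drops to a single bond. N1-N7 goes from a double bond to a triple bond, and N1 and N7 leave as dinitrogen `N#N`.

The four carbons remain as an open chain in the diene `[CH2:2]=[C:4](/[CH:5]=[CH:3]\C)OC(C)(C)C`. C2 is its methylene end, C4 bears the tert-butoxy group, and C5 and C3 make up the other double bond. C3 is a stereocentre no longer: it bears the methyl group and one hydrogen, and the double bond is drawn with that methyl group and C4 cis to each other. The methyl group and the tert-butoxy group keep all of their own bonds. The two carbons that give up nitrogen differ as drawn. C3 bears a methyl group and has C5, with its one hydrogen, as neighbour in the ring. C2 bears no group and has C4, with the tert-butoxy group, as neighbour.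

A bond's progress is the share made of its change in Wiberg bond order from end to end of the path; the energies, electronic, in the gas phase, at B3LYP-D3(BJ)/def2-SVP, count from the minimum at the reactant end of the path. The step has a barrier of 12.5 kcal/mol and a reaction energy of -32.7 kcal/mol. The saddle point has C3-N7 at 1.82 Å (bond order 0.58) and C2-N1 at 1.89 Å (bond order 0.56). The 274 steps of its class, computed alike, have a median of 38% for how far the two breaking bonds have come at the saddle point, and eight of ten lie between 35% and 41%; here it is 41% on the mean: this step lies at the upper edge of that span, within a point of its end. Up to a reaction energy of -31.5 kcal/mol, their median, these steps make up the more downhill half, with saddle points at a median of 38%; the other half at 39%: within a point of each other: in this class the two halves do not part; this step is of the more downhill half. Three classes, computed alike and ordered by their median reaction energies, each with that median and, behind it, the median of how far the bonds have come at its saddle points: this step's own class, 274 steps: -31.5 kcal/mol, 38%; 174 steps of the kind a 6 pi electrocyclic ring closure: -22.7 kcal/mol, 40%; 409 steps of the kind a retro-hetero-Diels-Alder loss of carbon dioxide from a 3,6-dihydro-2-pyranone to a diene: -0.4 kcal/mol, 53%. Within 3 points of the median of this step's class: there lie eight of ten or more of its steps, and so much a next step of the class has to allow for.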